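What stands on the reacting atoms in `Fc1cc(F)cc([C:3]2=[CH:7][CH:2]=[CH:1][C@@H:8]2[SiH3:9])c1>>Fc1cc(F)cc([C:3]2=[CH:8][C@@H:1]([SiH3:9])[CH:2]=[CH:7]2)c1`? On the left, C8 is the one saturated carbon of a five-membered ring. It carries the silyl group, silicon Si9 with its three hydrogens, and one hydrogen of its own. Its two ring neighbours are C1 and C3. C1 bears a single hydrogen. C3 bears a phenyl ring with two fluorine atoms, and both fluorines stand meta to the phenyl carbon bonded to C3.

As drawn, from left to right, this step is a [1,5]-sigmatropic shift of a silyl group around a cyclopentadiene ring.

Which bonds to silicon change? Si9-C8 breaks and Si9-C1 forms. The silyl group therefore ends on the ring neighbour of C8 that carries a hydrogen, and the neighbour that carries the phenyl ring receives nothing. C1 and C8 remain joined to each other in both drawings, and the silicon atom keeps its three hydrogens.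

What happens to the double bonds of the ring? The left-hand structure has them at C7-C3 and C1-C2. C7-C3 drops to a single bond, and C1-C2 drops to a single bond as well. C8-C3 rises to a double bond, and C2-C7 rises to a double bond. Four ring bonds thus change between the two drawings, and the ring keeps its five carbons.

What does each reacting carbon carry on the right? C1 is now the saturated carbon of the ring, with the silyl group and its one hydrogen. C8 keeps one hydrogen and is now a doubly bonded ring carbon. C2 and C7 carry one hydrogen each in both structures.

Where does the phenyl ring stand relative to silicon? On the left, the carbon bearing silicon is bonded directly to C3, the carbon bearing the phenyl ring. On the right, C8 stands between those two carbons. The phenyl ring stays on C3 in both structures, and C3 is doubly bonded in both, to C7 on the left and to C8 on the right. Neither fluorine atom and no bond of the phenyl ring changes between the drawings. The two molecules are isomers.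

How far a bond has come means the share that it has made of its change in Wiberg bond order between the path's two ends; energies are electronic, at B3LYP-D3(BJ)/def2-SVP, in the gas phase, counted from the minimum at the reactant end of the path. The barrier comes to 14.5 kcal/mol, the reaction energy to +1.8 kcal/mol. The saddle point has Si9-C1 at 2.14 Å (bond order 0.44) and Si9-C8 at 2.16 Å (bond order 0.42).

52%: so far, on the mean, the two forming and breaking bonds have come at the saddle point; over 152 steps of the class, computed alike, the median is 51%, and the middle eight tenths run from 49% to 54%: this step lies inside that span. Halved at the median of their reaction energies, +1.4 kcal/mol, these steps show a median of 50% at the saddle points of the half with the lower reaction energies and of 52% in the other half: in this class the bonds have come less far at the saddle points of the steps with the lower reaction energies; this step is of the half with the higher reaction energies. Beside two other classes computed alike, from the most downhill on, each with its median reaction energy and the median of how far the bonds have come at its saddle points: a 1,3-dipolar cycloaddition of a nitrile oxide to an alkene, 1,461 steps: -34.6 kcal/mol, 26%; a [2+2] cycloaddition of two ketenes to a 4-alkylidene beta-lactone (the diketene type), 251 steps: -30.8 kcal/mol, 33%; this step's class, 152 steps: +1.4 kcal/mol, 51%. A next step of this step's class has 3 points to allow for around the class's median: eight of ten or more of its steps keep within that; less far the lower that next step's reaction energy. At the more reliable ωB97M-V/def2-TZVP the median reaction energy for the 1,3-dipolar cycloaddition of a nitrile oxide to an alkene would be about -45 kcal/mol in place of -34.6 kcal/mol.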